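`CSc1ccc(-c2ccccn2)c2c1[C:1](=[O:4])C[C@H](C)C2.[FeH2:3]<-1<-2(<-[P:5](C(C)C)(CC[NH:6]2CC[P:8]1(C(C)C)C(C)C)C(C)C)<-[C-]#[O+]`

The hydrides H3a and H3b sit directly on the iron atom Fe3, and a ketone lies beside the complex in the step drawn here. `CSc1ccc(-c2ccccn2)c2c1[C:1](=[O:4])C[C@H](C)C2.[FeH2:3]<-1<-2(<-[P:5](C(C)C)(CC[NH:6]2CC[P:8]1(C(C)C)C(C)C)C(C)C)<-[C-]#[O+]>>CSc1ccc(-c2ccccn2)c2c1[C@@H:1]([O-:4])C[C@H](C)C2.[FeH+:3]<-1<-2(<-[C-]#[O+])<-[P:8](C(C)C)(C(C)C)CC[NH:6]1CC[P:5]2(C(C)C)C(C)C`. At the start Fe3 carries carbon monoxide and an amine pincer with two diisopropylphosphino arms. Ethylene bridges link N6 to P5 and to P8, forming chelate rings at Fe3, and N6 carries H6. An arrow in the drawing is a bond whose two electrons come from the ligand. The two molecules form one complex at the start. The ketone carbon C1 carries O4 and belongs to a saturated ring fused to an aromatic ring, which bears a methylthio group and a pyridyl group. The step is the shift of a hydride from a pincer complex of iron to a carbonyl group, as far as the ion pair. By the drawing, C1-H3b forms, and Fe3-H3b breaks. Energies and structures come from OrbMol v2, which is a neural network potential. The complex was computed as a singlet throughout.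

The forecaster had the drawing, the kind of step, the method and a note on the starting form, and no number. The forecaster judged the Fe3-H3b bond weak and strongly hydridic, with H3a competing as a donor on the same metal and the electron-rich pincer adding its push, which the lone carbon monoxide only partly offset. It reasoned that the ketone was less obliging, as conjugation with the aryl ring and the thioether beside C1 made the approach costly, while the isopropyl groups limited access, and it expected a moderate barrier in place of a near-free transfer. It regarded H6 as the key helper, expecting this hydrogen to stay on N6 and to hydrogen-bond to O4 as charge built there, stabilising both the saddle point and the ion pair. The forecaster judged charge separation in the gas phase costly, but it reasoned that contact between the partners, the tight hold on the alkoxide and the relief at the metal left the step only mildly uphill, despite a vacant site that was only partly compensated. Since it took the step to be uphill, it expected a somewhat late saddle point, with Fe3-H3b stretched and C1-H3b still well short of a finished bond.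

The calculation gives the following geometry. C1-H3b comes to 1.57 Å at the top; for C1-H3b at the transition state the guess came to 1.65 Å, 0.08 Å too long. At the top Fe3-H3b reads 1.68 Å; the forecast of 1.68 Å for Fe3-H3b in the transition structure met the computed value. At the top O4···H6 is 2.00 Å, and at the top N6-H6 measures 1.03 Å. O4-C1 comes to 1.25 Å at the top, and Fe3-H3a measures 1.53 Å at the top. Fe3-P5 measures 2.23 Å at the top, and Fe3-P8 measures 2.22 Å at the top. No bond lengths are given for the start and the end, as too few were checked. OrbMol v2 approximates ωB97M-V/def2-TZVPD; a small network trained at this level on like steps corrected the electronic energies. Zero-point energy is left out of the electronic energies, and a hydrogen moves in this step. The scale is gas-phase electronic energy, from the starting minimum. The calculation places a saddle point 10.1 kcal/mol above the start. A single conformer and arrangement of the partners was followed, and a lower one may exist. For the barrier the guess came to 11.0 kcal/mol, 0.9 kcal/mol too high. Counted from the start, the final form is 7.8 kcal/mol higher; on end minus start the forecaster named 5.0 kcal/mol, which is 2.8 kcal/mol too low. The drawing leaves it out, but at the end H3b is still held by Fe3 as well. H6 stays on N6, and at the end it holds O4 in an ion pair, and its own move was not followed. One barrier of the step, forward or back, lies near the error of the method.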